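`COC(=O)[C@H]1[C@H](OC)[C@H:3]2[CH:8]=[N:2][C@:5]1(C)[N:7]=[N:9]2`

C5-N7 and N9-C3 have to break in `COC(=O)[C@H]1[C@H](OC)[C@H:3]2[CH:8]=[N:2][C@:5]1(C)[N:7]=[N:9]2>>COC(=O)[C@H]1[C@H](OC)[CH:3]=[CH:8][N:2]=[C:5]1C.[N:9]#[N:7]`. As drawn, from left to right, this step is a retro-Diels-Alder loss of dinitrogen from the bicyclic adduct of an azine and an alkene.

I start with what the drawing gives me. N7 is double-bonded to N9, and this two-nitrogen bridge joins C5 to C3. C5 also carries N2, a methyl group and a ring carbon. That ring carbon bears the ester group. C3 carries C8, a hydrogen and the ring carbon that bears the methoxy group. C8 is double-bonded to N2. Neither of the two substituted ring carbons loses a bond as drawn.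

Now I write out the new bonding. N7 and N9 leave as `N#N`. C5-N2 rises to a double bond. C3-C8 rises to a double bond. C8-N2 drops to a single bond. That gives me `COC(=O)[C@@H]1C(C)=NC=C[C@H]1OC`, a ring of six atoms.

The two ends of the bridge differ: C5 bears a methyl group, and C3 bears a hydrogen. I will follow both breaking bonds by length and bond order, and the bond orders are of Wiberg's kind, in the IAO basis. That difference gives me my opening question. Do N9-C3 and C5-N7 change together, or one after the other? Along the path N9-C3 and C5-N7 change together.

I settle that and turn to the energy profile. Energies are given in electronic energy at B3LYP-D3(BJ)/def2-SVP in the gas phase, unless something else is named, and a barrier is counted from the minimum at the reactant end of the path. Where does the transition state lie? The transition state lies at 25% of the stretch of the path in which the bonds change.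

I look at C5-N7 and N9-C3 at that spot. 25% into the stretch of the path in which the bonds change, the electronic energy at B3LYP-D3(BJ)/def2-SVP in the gas phase stands at 6.4 kcal/mol above the minimum at the reactant end of the path; C5-N7 is 1.82 Å long (bond order 0.57), N9-C3 is 1.82 Å long (0.58).

How high is the climb? The calculation gives a barrier in electronic energy above the minimum at the reactant end of the path at B3LYP-D3(BJ)/def2-SVP in the gas phase that comes to 6.4 kcal/mol. Beside it stands a barrier in electronic energy above the minimum at the reactant end of the path at ωB97M-V/def2-TZVP//B3LYP-D3(BJ)/def2-SVP in the gas phase that comes to 9.7 kcal/mol.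

How far have the bond changes come at the transition state? Judged by how far the bond changes have come at the transition state, 37% on average (under 40% early, over 60% late), the transition state is early; the per cent of the stretch says where it lies on the way, which is another measure.

Next I check C5-N7 and N9-C3 on the other side of the saddle point, where N7 and N9 are leaving C5 and C3. 98% into the stretch of the path in which the bonds change, the electronic energy at B3LYP-D3(BJ)/def2-SVP in the gas phase stands at 22.3 kcal/mol below the minimum at the reactant end of the path; C5-N7 is 2.46 Å long (bond order 0.05), N9-C3 is 2.56 Å long (0.05).

At 98% of that stretch the path is not yet at its end: the energy there lies 13.6 kcal/mol above the minimum at the product end of the path. For the whole step I have a -35.9 kcal/mol reaction energy in electronic energy between the minima at the two ends of the path at B3LYP-D3(BJ)/def2-SVP in the gas phase.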